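Student: How far does the barrier of this step shift between the two kinds of calculation, and what should I allow for on a next step of its class?

Tutor: Start with the groups at the reacting atoms, read from the step as drawn, `C[C:9](=[CH2:7])[CH2:1][CH2:5][CH3:2]>>C[C:9]([CH3:7])=[CH2:1].[CH2:2]=[CH2:5]`, where a methyl group sits on C9. In this step, as in every member of its class, a carbon-hydrogen bond forms, a carbon-carbon bond breaks, a carbon-hydrogen bond breaks, two carbon-carbon single bonds become double bonds and a carbon-carbon double bond becomes a single bond; the members are steps that start from one molecule, all from two public data sets and recomputed here. For the class it counts which bonds change and which of them share an atom, nothing else in the molecule; no member has more than 10 non-hydrogen atoms. The reactant is a branched alkene that holds only carbon and hydrogen, and every reacting atom but H2 is a carbon. Its double bond is C7-C9, and C7 is a terminal methylene group with two hydrogens. From C9 an unbranched chain of three carbons runs out: C1 and C5 are methylene groups, and C2 is the terminal methyl group, with H2 among its three hydrogens. The reacting atoms C7, C9, C1, C5, C2 and H2 make up a ring of six atoms at the saddle point. C2-H2 breaks and C7-H2 forms, and C5-C1 breaks, which splits the chain into two molecules. C5-C2 rises to a double bond, C9-C1 rises to a double bond, and C7-C9 drops to a single bond. The products are ethene, where C2 and C5 each bear two hydrogens, and isobutene, where C7 is now a methyl group and C1 a terminal methylene group.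

Counted from the minimum at the reactant end of the path: electronic energies, gas phase, geometries from B3LYP-D3(BJ)/def2-SVP throughout. The barrier of this step: 56.6 kcal/mol at B3LYP/def2-SVP; 55.4 kcal/mol at B3LYP-D3(BJ)/def2-SVP; the move, -1.2 kcal/mol. Of its class 50 steps are computed alike: for them that move has a median of -1.0 kcal/mol, and eight of ten lie between -1.5 kcal/mol and -0.2 kcal/mol: this step lies inside that span. For a next step computed alike expect the barrier at B3LYP-D3(BJ)/def2-SVP within 0.8 kcal/mol of its barrier at B3LYP/def2-SVP plus the class's median: the sum lay that near in eight of ten or more of the steps counted. If nothing is added, this step's barrier at B3LYP/def2-SVP is 1.2 kcal/mol off the one at B3LYP-D3(BJ)/def2-SVP; the class's median added gives a sum of 55.6 kcal/mol, 0.2 kcal/mol away: within the allowance. This step belongs to the 50 steps counted.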